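In `C/[C:3]([CH:5]=[O:7])=[C:2](\N)[OH:8]>>C[C:3]#[C:2]N.[O:7]=[CH:5][OH:8]`, the bond to be made is C5-O8, and the bonds to be broken are C3-C5 and C2-O8. Sorted by what happens to the bonds, this step stands with steps that start from one molecule, from a public data set, recomputed alike, in which likewise a carbon-oxygen bond forms, a carbon-carbon bond breaks, a carbon-oxygen bond breaks and a carbon-carbon double bond becomes a triple bond. Membership goes by the changing bonds and by which of them share an atom, not by what else the molecule bears; the largest member has 10 non-hydrogen atoms.

The single reactant `C/[C:3]([CH:5]=[O:7])=[C:2](\N)[OH:8]` has a carbon-carbon double bond between C2 and C3, and the drawn species carry no formal charge. C3 bears a methyl group and the formyl group, whose carbon C5 carries one hydrogen and a double bond to O7. C2 bears an amino group and the hydroxyl group of O8. O8 and C5 stand on neighbouring atoms of the double bond, with C2 and C3 between them, and no bond joins them in the reactant. At the saddle point, four of the five labelled atoms form a ring, and the remaining labelled atom lies outside it. Two molecules come out of the one. In `C[C:3]#[C:2]N`, C2-C3 is a triple bond, with the methyl group as the sole substituent on C3 and the amino group as the sole substituent on C2. In `[O:7]=[CH:5][OH:8]`, C5 bears the hydrogen, the double bond to O7 and the hydroxyl group of O8.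

Barriers from the minimum at the reactant end of the path, in electronic energy, in the gas phase, on geometries optimised at B3LYP-D3(BJ)/def2-SVP. This step's barrier is 91.6 kcal/mol at B3LYP-D3(BJ)/def2-SVP and 86.8 kcal/mol at ωB97M-V/def2-TZVP: it moves by -4.8 kcal/mol. Over 87 steps of the class, computed alike, that change has a median of +0.3 kcal/mol; its middle eight tenths run from -4.0 kcal/mol to +4.1 kcal/mol: this step lies under the lower end of that span. A small median move, +0.3 kcal/mol: the allowance is what to mind; take the barrier at B3LYP-D3(BJ)/def2-SVP of a next step computed alike and add the median of its class; the barrier at ωB97M-V/def2-TZVP should lie within 4.3 kcal/mol of that: of the steps counted, eight of ten or more bear that out. Two distances for this step: 4.8 kcal/mol between its barriers at B3LYP-D3(BJ)/def2-SVP and at ωB97M-V/def2-TZVP as they stand, 5.1 kcal/mol once the median is added (91.9 kcal/mol): the latter is outside the allowance; on this step the median added makes the miss larger, not smaller. This step is itself among the 87 steps counted.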